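Question: for the ring expansion `C/[CH:5]=[C:6](\C)[C:2]1=N[CH:1]1C>>C[CH:5]1[C:6](C)=[C:2]=N[CH:1]1C`, what did a forecast made from the structures alone say about the barrier, the lengths of the two changing bonds and the position of the transition state, and what does the calculation give?

The forecaster could see the two drawn structures, the list of bonds that change, the method and the medium. It could see no energy, no distance and no bond order. The reactant `C/[CH:5]=[C:6](\C)[C:2]1=N[CH:1]1C` holds a three-membered ring made of C1, C2 and a nitrogen atom, with a double bond from C2 to nitrogen. C1 carries a methyl group. C2 carries an alkenyl group, in which C6 is joined to C2 and is double-bonded to C5. In the product `C[C:6]1=[C:2]=N[CH:1](C)[CH:5]1C` the nitrogen atom is still joined to C1 and to C2, and the ring now has five members. To get there, C1-C2 breaks and C1-C5 forms. The four reacting atoms C1, C2, C6 and C5 make up a ring of four atoms at the transition state.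

The forecaster reasoned that opening the small ring would release energy but that the five-membered product, with its two cumulated double bonds, should be no sink. It therefore expected a high barrier. The forecaster thought the barrier should stay somewhat below the cost of a plain homolysis, since the new bond would be partly made while the old one departs and since the three methyl groups would stabilise the developing charge and radical-like character. For the geometry, the forecaster expected C1-C2 to be stretched well beyond a normal single bond. It expected the forming C1-C5 bond to be of like length and slightly the longer of the two, since C1 would have to travel across the alkenyl group. The forecaster judged that both bonds would be about midway in their change and that the product would lie moderately above the reactant, so that the transition state should be central.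

Now the calculation, beginning with the geometry. In the reactant the calculation gives a C1-C2 distance of 1.45 Å at the reactant end of the path. The saddle point has lengths of 2.18 Å for C1-C5 and 1.66 Å for C1-C2 at the transition state, and it carries a single imaginary frequency of 416i cm-1. Within that mode, C1-C5 makes up 86% of the stretching of the two forming and breaking bonds in the imaginary mode. At the far end of the path the new bond shows a C1-C5 distance of 1.62 Å at the product end of the path.

How far have the bonds changed at the saddle point? A convention comes before the answer: bond orders are Wiberg bond orders in the IAO basis and charges are IAO charges, at B3LYP-D3(BJ)/def2-SVP. The calculation gives a bond order of 0.42 for C1-C5 at the transition state and a bond order of 0.53 for C1-C2. In terms of progress, the two forming and breaking bonds have made 46% of their change in bond order on average. The two bonds of the alkenyl arm show a bond order of 1.49 for C2-C6 and a bond order of 1.10 for C6-C5. The calculation also gives a synchronicity of 0.97 at the transition state.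

The energies need their convention too: barriers are counted from the minimum at the reactant end of the path; unless something else is named they are given in electronic energy, in the gas phase, at M06-2X/def2-TZVP//B3LYP-D3(BJ)/def2-SVP. The climb comes out as a 65.1 kcal/mol barrier in electronic energy above the minimum at the reactant end of the path at M06-2X/def2-TZVP//B3LYP-D3(BJ)/def2-SVP in the gas phase. For the step as a whole the calculation gives a reaction energy of 44.4 kcal/mol in electronic energy between the minima at the two ends of the path at M06-2X/def2-TZVP//B3LYP-D3(BJ)/def2-SVP in the gas phase.

The verdicts can then be taken item by item. On the forming bond: the blind forecast of 2.30 Å for C1-C5 at the transition state came out 0.12 Å too long, which counts as a hit. On the breaking bond: the forecast of 2.25 Å for C1-C2 came out 0.59 Å too long. On the position along the path: the blind forecast that the transition state would be central holds: this is a central transition state. On the barrier: the blind forecast of 40.0 kcal/mol for the barrier in electronic energy above the minimum at the reactant end of the path at M06-2X/def2-TZVP//B3LYP-D3(BJ)/def2-SVP in the gas phase came out 25.1 kcal/mol too low.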